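The forecaster thought at once of a ring closure on seeing `c1ccc([C:4](/[CH:2]=[CH:1]\[CH:8]=[CH2:3])=[CH2:5])cc1` drawn next to `c1ccc([C:4]2=[CH:2][CH:1]=[CH:8][CH2:3][CH2:5]2)cc1`. The open chain runs C5, C4, C2, C1, C8, C3, with three double bonds in a row and a phenyl group on C4. The double bond in the middle, C1-C2, is drawn cis, so the two methylene ends lie on the same side of it. In the product C3 and C5 are joined and a six-membered ring stands where the chain was. Only one bond is new, C3-C5, which forms. Around it the double bonds shift by one place. C3-C8, C1-C2 and C4-C5 each drop to a single bond. C8-C1 and C2-C4 each rise to a double bond. The phenyl group stays on C4, next to a double bond on both sides of the arrow.

The forecaster pictured the six chain carbons at the saddle point as a closed loop with the electrons spread around it. It reasoned that both ends would have to turn and pyramidalize before that overlap could pay anything back. The phenyl group was thought to stay conjugated all the way along, so the forecaster expected it to shift the cost only slightly, to a little below that of the bare chain. Tying a floppy chain into a ring should add a further penalty once vibrations and entropy are counted, the forecaster argued, and its guessed barrier was built on these points. For the new bond, the forecaster expected a distance at the saddle point beyond that of a finished single bond but still within bonding reach. The loop was expected to lie roughly midway in geometry between open chain and closed ring, so the forecaster guessed a central position.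

Now to the calculation, geometry first. The optimised saddle point has C3-C5 at 2.27 Å at the transition state, and the finished ring has C3-C5 at 1.53 Å at the product end of the path. On that distance, the blind forecast of 2.15 Å for C3-C5 at the transition state was 0.12 Å too short, which counts as a hit.

The next question is how far the bonding has moved around the loop. A word on terms: by bond order is meant the Wiberg bond order in the IAO basis, by charge the IAO charge, at B3LYP-D3(BJ)/def2-SVP. The two methylene ends share a C3-C5 bond order of 0.42 at the transition state. The three bonds drawn double in the chain show a C3-C8 bond order of 1.50, a C1-C2 bond order of 1.46 and a C4-C5 bond order of 1.43. The two drawn single in the chain show a C8-C1 bond order of 1.40 and a C2-C4 bond order of 1.35. As a share of the way, C3-C5 stands at 41% of its change in bond order. Along the route, the path has a single stage. The blind forecast that the transition state would be central holds: the saddle point is central.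

What remains is the price of the closure. For the energies, barriers are counted from the minimum at the reactant end of the path; unless something else is named they are given in free energy (harmonic, 1 M), in the gas phase, at ωB97M-V/def2-TZVP//B3LYP-D3(BJ)/def2-SVP. From chain to ring the calculation finds a reaction energy in free energy (harmonic, 1 M) between the minima at the two ends of the path at ωB97M-V/def2-TZVP//B3LYP-D3(BJ)/def2-SVP in the gas phase that comes to -22.3 kcal/mol. The climb to the saddle point comes out as a barrier in free energy (harmonic, 1 M) above the minimum at the reactant end of the path at ωB97M-V/def2-TZVP//B3LYP-D3(BJ)/def2-SVP in the gas phase that comes to 24.9 kcal/mol. Against this value, the blind forecast of 31.0 kcal/mol for the barrier in free energy (harmonic, 1 M) above the minimum at the reactant end of the path at ωB97M-V/def2-TZVP//B3LYP-D3(BJ)/def2-SVP in the gas phase was 6.1 kcal/mol too high.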